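All right, class, begin with what each reacting atom carries, and keep the reaction in front of you: `C1CC1[C:9]#[N+:7][O-:5].C[C:6]1=[CH:8]C1>>C[C@@:6]12C[C@@H:8]1[O:5][N:7]=[C:9]2C1CC1`. What sits on C9? A cyclopropyl group, and C9 is joined by a triple bond to N7, which is joined in turn to O5. That makes the left-hand partner a nitrile oxide, with the formal plus charge on N7 and the formal minus charge on O5.

And the other partner? It is a cyclopropene. C6 and C8 share the double bond inside a three-membered ring, and the third ring member is a methylene carbon. C6 carries a methyl group, and C8 carries a hydrogen. So the two ends of that double bond differ, and you can ask which end meets which.

The product `C[C@@:6]12C[C@@H:8]1[O:5][N:7]=[C:9]2C1CC1` tells you. C9 is bonded to C6, the carbon with the methyl group, and O5 is bonded to C8, the carbon with the hydrogen. Count the neighbours of C6 there: the methyl carbon, the methylene carbon, C8 and C9, four carbons in all. What has become of the formal charges? The product is drawn with none.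

Now walk around the new ring: O5, N7, C9, C6, C8 and back to O5. That is a five-membered ring, and it shares C6-C8 with the three-membered ring from the cyclopropene. The cyclopropyl group on C9 comes through intact, its three-membered ring untouched.

So two new bonds link the partners, one at each end of each partner. What does the saddle point between these structures look like? In the calculation, the reacting atoms stand there in a ring of five atoms: C9, N7, O5, C8 and C6.

No structure was relaxed in a solvent: each number there rests on single points at the gas-phase geometries and is set against the gas phase; energies are electronic, at B3LYP-D3(BJ)/def2-SVP, the barrier counted from the complex of the two partners; 0.5 kcal/mol or less counts as about the same. The calculation gives this step a barrier of 13.2 kcal/mol in the gas phase. In the conductor-like model acetonitrile raises the barrier by 0.4 kcal/mol and toluene raises it by 0.2 kcal/mol: both count as about the same as in the gas phase. In SMD acetonitrile raises the barrier by 0.7 kcal/mol and toluene raises it by 0.9 kcal/mol. The two continuum models part most for toluene: SMD gives a barrier 0.7 kcal/mol higher than the conductor-like model. By charge is meant the IAO charge. The labelled atoms are C9, N7 and O5 of the nitrile oxide and C6 and C8 of the cyclopropene: C9-C6 and O5-C8 form, C6-C8 drops to a single bond and C9-N7 drops to a double bond. The labelled atoms bear 0.17 e less charge, whatever its sign, at the transition state than at the reactant end of the path. In every 100 steps computed alike whose labelled atoms bear over 0.10 e less charge, signs aside, at the transition state, acetonitrile in the conductor-like model lowers the barrier in 31, raises it in 33 and leaves it about the same in 36: this step belongs to the 36 with about the same barrier; in SMD acetonitrile raises this step's barrier.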